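`FC(F)[C@H:9]1[CH:6]=[CH:3][O:2]1`

A difluoromethyl group and one hydrogen sit on C9 of `FC(F)[C@H:9]1[CH:6]=[CH:3][O:2]1`, and C9 is bonded to O2 and C6. C3 and C6 each bear one hydrogen and share a double bond, and C3 is also bonded to O2. The reactant's ring has four members, one of them oxygen, and C9 is drawn as a stereocentre.

What stands on the other side? The product is `FC(F)/[CH:9]=[CH:6]/[CH:3]=[O:2]`, an open-chain aldehyde with C3 as its carbonyl carbon. Its double bond between C6 and C9 is drawn trans, and the difluoromethyl group is on C9.

As drawn, from left to right, this step is a four-electron ring opening of a 2H-oxete.

Which bonds change as drawn? O2-C9 breaks, and no new bond joins two atoms that were apart. C3-C6 drops to a single bond. C6-C9 rises to a double bond. O2-C3 rises to a double bond, and O2 ends as the carbonyl oxygen, bonded to C3 alone.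

The energies are electronic, in the gas phase; the two levels differ in how the energy is computed, not in the structures: the geometries are those of B3LYP-D3(BJ)/def2-SVP; each reaction energy is taken between the reactant and the product, each at its lowest located minimum.

This step's reaction energy is -27.0 kcal/mol at B3LYP-D3(BJ)/def2-SVP and -23.3 kcal/mol at ωB97M-V/def2-TZVP: the reaction energy shifts by +3.7 kcal/mol.

Within the class, over 319 counted steps, the shift has a median of +4.3 kcal/mol, eight of ten from +2.6 kcal/mol to +5.8 kcal/mol; this step, one of those counted, lies inside that span.

For a further step of this class, the reaction energy at ωB97M-V/def2-TZVP is estimated as the one at B3LYP-D3(BJ)/def2-SVP plus 4.3 kcal/mol, allowing 1.7 kcal/mol, that span's farthest reach from its median; such a margin covers the move from one level to the other and says nothing of the error left at the second.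

This step by the rule: -27.0 kcal/mol plus 4.3 kcal/mol comes to -22.7 kcal/mol; at ωB97M-V/def2-TZVP the calculation gives -23.3 kcal/mol, a gap of 0.6 kcal/mol, inside the margin.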